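`CS[C:3](=[S:9])[O:8][C:6](C)(C)[CH2:1]C1CC1>>CS[C:3]([SH:9])=[O:8].C[C:6](C)=[CH:1]C1CC1`

`CS[C:3](=[S:9])[O:8][C:6](C)(C)[CH2:1]CC#N>>CS[C:3]([SH:9])=[O:8].C[C:6](C)=[CH:1]CC#N`

Read from left to right, both reactions drawn here are of one class: each is a Chugaev elimination.

The single change between the two structures lies on C1: the cyclopropyl member carries a three-membered carbon ring there, joined through one of its ring carbons, and the cyanomethyl member carries a methylene group that ends in a cyano group. The rest of the two reactants is common to both. Each is a methyl xanthate of a tertiary alcohol: C3 bears a methylthio group, the thione sulfur S9 and the oxygen O8, and O8 leads to C6, which holds two methyl groups and C1. C1 is a methylene carbon, and H1 is one of its two hydrogens. In both reactions H1-S9 forms, and H1-C1 and C6-O8 break. C1-C6 rises to a double bond, O8-C3 rises to a double bond, and C3-S9 drops to a single bond. At the transition state the reacting atoms H1, S9, C3, O8, C6 and C1 form a ring of six atoms. The changed group sits directly on one of these reacting atoms, the carbon that gives up H1. Each reaction gives two products. One is common to both, `CS[C:3](=[O:8])[SH:9]`, in which S9 carries the former H1 and O8 is the carbonyl oxygen on C3. The other is an alkene with C1 and C6 as its double-bond carbons: `CC(C)=CC1CC1` from the cyclopropyl member and `CC(C)=CCC#N` from the cyanomethyl member.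

Every barrier below is an electronic energy at B3LYP-D3(BJ)/def2-SVP; at 1.0 kcal/mol or less a gap counts as too close to call; no structure is optimised anew in the solvent model: the geometries are the gas-phase ones; the zero of both barriers is the reactant at its lowest located minimum. In the gas phase one finds a barrier of 26.8 kcal/mol for the cyclopropyl member and of 28.7 kcal/mol for the cyanomethyl member, a gap of 1.9 kcal/mol with the cyclopropyl member as the lower. The cyclopropyl member's barrier stands at 22.8 kcal/mol and the cyanomethyl member's at 24.3 kcal/mol in a conductor-like polarizable continuum model of acetonitrile; the cyclopropyl member's is the lower by 1.5 kcal/mol. The change from the gas phase to the conductor-like model of acetonitrile moves the cyclopropyl member's barrier by -4.0 kcal/mol and the cyanomethyl member's by -4.4 kcal/mol: the gap (the cyanomethyl member's barrier less the cyclopropyl member's) goes from +1.9 kcal/mol to +1.5 kcal/mol and so moves by 0.4 kcal/mol. With 119 pairs of 134 reactions of this class counted, barriers move by 1.5 kcal/mol in the median, gaps by 0.6 kcal/mol, each taken without its sign; in eight of ten pairs the gap moves by 1.4 kcal/mol at most; of the 86 pairs with a called gap in the gas phase the order is the same in the conductor-like model of acetonitrile for 74, the other way round for none and too close to call for 12; the class's count takes in this pair too. Should a further pair of this class come up, take the gap in the gas phase as the estimate of the gap in the conductor-like model of acetonitrile, usually to within 1.4 kcal/mol; against a gap's 0.6 kcal/mol, a barrier's own median move is 1.5 kcal/mol: twice as much or more; these numbers leave aside how near the continuum model comes to the truth. This pair's own move of the gap, 0.4 kcal/mol, lies within the 1.4 kcal/mol that covers eight cases of ten; and the order stands: the lower barrier is the cyclopropyl member's in the gas phase and in the conductor-like model of acetonitrile.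

How often such an estimate holds was counted on some computed cases of the class; for further cases it may hold less often.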